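At first sight the forecaster thought of an anion meeting a cation. The step as drawn is `[OH-:2].CC(C)[CH2:3][S+:9](C)C>>CC(C)[CH2:3][OH:2].C[S:9]C`. As drawn, from left to right, this step is a bimolecular nucleophilic substitution at an onium salt by an anion. Partner A is `[OH-:2]`, which bears O2, and partner B is `CC(C)[CH2:3][S+:9](C)C`, which bears C3 and S9.

Which atoms are involved? C3 is a methylene carbon, bonded to S9 and to a carbon that carries two methyl groups. S9 carries two further methyl groups. Two bonds change: O2-C3 forms and C3-S9 breaks.

What might one foresee from these structures alone? The forecaster pictured O2 attacking C3 from the side opposite S9. The forecaster reasoned that the step would be strongly exergonic because both products would be neutral. It reasoned that the sulfur fragment would be an excellent leaving group. The forecaster argued that the branching next to C3 would raise the barrier somewhat. The forecaster reasoned that the neutralization of charge between the two ions would lower the barrier. The forecaster assumed that the medium would tax the barrier only lightly. Bringing two species together should carry a cost of its own. The forecaster pictured a fairly symmetric arrangement around a trigonal bipyramidal carbon. It expected both O2-C3 and C3-S9 to be stretched at the transition state. The forecaster concluded that a strongly exergonic step with a good leaving group would reach its transition state early.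

How many barriers stand on the way? The path has a single stage, and the saddle point has a single imaginary frequency of 475i cm-1. The motion across that saddle point involves both bonds: O2-C3 makes up 56% of the stretching of the two forming and breaking bonds in the imaginary mode, and C3-S9 makes up 44% of the stretching of the two forming and breaking bonds in the imaginary mode.

How long is the new bond at the saddle point? The optimised structures give an O2-C3 distance of 1.43 Å at the product end of the path and an O2-C3 distance of 2.25 Å at the transition state. The forecast of 2.10 Å for O2-C3 came out 0.15 Å too short, which counts as a hit.

The bond to sulfur is the next question. The calculation has a C3-S9 distance of 1.84 Å at the reactant end of the path and a C3-S9 distance of 2.28 Å at the transition state. The forecast of 2.40 Å for C3-S9 came out 0.12 Å too long, which counts as a hit.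

The lengths are settled, and the electronic structure of the saddle point comes next. The bond orders are of Wiberg's kind, in the IAO basis and the charges are IAO charges, at B3LYP-D3(BJ)/ma-def2-SVP (with p functions on hydrogen). The calculation finds O2-C3 with a bond order of 0.30 at the transition state and C3-S9 with a bond order of 0.53. O2-C3 has covered 29% of the way to its product bond order, and C3-S9 has covered 45% of the way to its product bond order. The same structure has a synchronicity of 0.79 at the transition state. Over the pair, the two forming and breaking bonds have made 37% of their change in bond order on average at the transition state. The blind forecast that the transition state would be early holds: this is an early transition state.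

How much charge has moved by then? Partner A has given up 0.25 e of charge at the transition state, and partner B has taken up 0.25 e of charge at the transition state. Atom by atom, the oxygen shows a charge of -1.19 e on O2 at the reactant end of the path and a charge of -1.06 e on O2 at the transition state. The carbon under attack shows a charge of -0.33 e on C3 at the reactant end of the path and a charge of -0.12 e on C3 at the transition state. The sulfur shows a charge of 0.71 e on S9 at the reactant end of the path and a charge of 0.38 e on S9 at the transition state.

Which orbitals face each other across the two partners? The calculation places the HOMO of partner A at -5.6 eV at B3LYP-D3(BJ)/ma-def2-SVP (with p functions on hydrogen) and the LUMO of partner B at -0.4 eV at B3LYP-D3(BJ)/ma-def2-SVP (with p functions on hydrogen). For the opposite pairing it places the HOMO of partner B at -9.0 eV at B3LYP-D3(BJ)/ma-def2-SVP (with p functions on hydrogen) and the LUMO of partner A at 2.3 eV at B3LYP-D3(BJ)/ma-def2-SVP (with p functions on hydrogen). The gap from the HOMO of partner B to the LUMO of partner A at B3LYP-D3(BJ)/ma-def2-SVP (with p functions on hydrogen), 11.3 eV, is larger than the gap from the HOMO of partner A to the LUMO of partner B at B3LYP-D3(BJ)/ma-def2-SVP (with p functions on hydrogen), 5.2 eV.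

What does the step cost and what does it release? The level is PBE0-D3(BJ)/def2-TZVP//B3LYP-D3(BJ)/ma-def2-SVP (with p functions on hydrogen) in a conductor-like polarizable continuum model of acetonitrile, the energies are given in free energy (harmonic, 1 M) and a barrier is counted from the separated molecules, unless something else is named; the geometries were optimised in that medium too. Between the two ends of the step the calculation has a reaction energy of -45.4 kcal/mol at PBE0-D3(BJ)/def2-TZVP//B3LYP-D3(BJ)/ma-def2-SVP (with p functions on hydrogen) in a conductor-like polarizable continuum model of acetonitrile, in free energy (harmonic, 1 M), between the separate, relaxed molecules of the two sides.

What does it take to bring the two partners into the shape of the saddle point? The electronic distortion energy of partner A at B3LYP-D3(BJ)/ma-def2-SVP (with p functions on hydrogen) in a conductor-like polarizable continuum model of acetonitrile, 0.0 kcal/mol, is smaller than that of partner B, 18.7 kcal/mol. The 0.0 kcal/mol of electronic energy to distort partner A, the 18.7 kcal/mol of electronic energy to distort partner B and the electronic interaction energy of -7.3 kcal/mol between them add up to the barrier of 11.4 kcal/mol in electronic energy above the separated molecules at B3LYP-D3(BJ)/ma-def2-SVP (with p functions on hydrogen) in a conductor-like polarizable continuum model of acetonitrile.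

One question is left: how high is the climb in free energy? Level after level on the same structures (the saddle point and the minima on both sides, from B3LYP-D3(BJ)/ma-def2-SVP (with p functions on hydrogen)), the barrier in free energy (harmonic, 1 M) above the separated molecules in a conductor-like polarizable continuum model of acetonitrile reads 17.0 kcal/mol at B3LYP-D3(BJ)/ma-def2-SVP (with p functions on hydrogen), 12.1 kcal/mol at B3LYP-D3(BJ)/def2-TZVP, 16.5 kcal/mol at M06-2X/def2-TZVP, 17.5 kcal/mol at ωB97X-D/def2-TZVP and 14.4 kcal/mol at PBE0-D3(BJ)/def2-TZVP. The blind forecast of 13.0 kcal/mol for the barrier in free energy (harmonic, 1 M) above the separated molecules at PBE0-D3(BJ)/def2-TZVP//B3LYP-D3(BJ)/ma-def2-SVP (with p functions on hydrogen) in a conductor-like polarizable continuum model of acetonitrile came out 1.4 kcal/mol too low, which counts as a hit.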